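`O=[C:2]([N:5]=[N+:9]=[N-:3])[C:4]1(c2ccoc2)CC1`

The carbonyl carbon C2 carries an oxygen, the azide chain through N5, and the cyclopropane carbon C4, which also bears a furan ring. Within the azide chain, N5 is bonded to the central N9, and N3 stands at the end. The reaction as drawn is `O=[C:2]([N:5]=[N+:9]=[N-:3])[C:4]1(c2ccoc2)CC1>>[N:3]#[N:9].O=[C:2]=[N:5][C:4]1(c2ccoc2)CC1`. The step drawn here, read from left to right, is a Curtius rearrangement. Reading the two sides against each other, C4-N5 forms, while C4-C2 and N5-N9 break. C2-N5 rises to a double bond, and N9-N3 rises to a triple bond.

The forecaster pictured migration and loss of dinitrogen as one step. It reasoned that the bent ring bonds of the cyclopropane should donate into the nitrogen as it develops positive character. The furan ring was thought to add further donation to C4. A tertiary migrating carbon of this kind should bring the barrier somewhat below that of a simple alkyl acyl azide. For the reaction energy the forecaster argued from the strongly bonded dinitrogen and isocyanate that should form. It reasoned that the nitrogen-nitrogen bond lost would be relatively weak, and that a small gas leaving an energy-rich azide should make the step exothermic.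

For the energies that follow, the level is ωB97M-V/def2-TZVP//B3LYP-D3(BJ)/def2-SVP in the gas phase and the energies are given in electronic energy, unless something else is named; a barrier is counted from the reactant at its lowest located minimum. The calculation finds a 30.9 kcal/mol barrier in electronic energy above the reactant at its lowest located minimum at ωB97M-V/def2-TZVP//B3LYP-D3(BJ)/def2-SVP in the gas phase for this step. The blind forecast of 27.0 kcal/mol for the barrier in electronic energy above the reactant at its lowest located minimum at ωB97M-V/def2-TZVP//B3LYP-D3(BJ)/def2-SVP in the gas phase came out 3.9 kcal/mol too low.

The next question is the starting point of the count. On that question, the step also has a 30.9 kcal/mol barrier in electronic energy above the minimum at the reactant end of the path at ωB97M-V/def2-TZVP//B3LYP-D3(BJ)/def2-SVP in the gas phase.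

The same structures can then be passed to other levels of theory. With the saddle point and the minima on both sides kept as optimised at B3LYP-D3(BJ)/def2-SVP, the barrier in electronic energy above the reactant at its lowest located minimum in the gas phase comes to 38.6 kcal/mol at B3LYP-D3(BJ)/def2-SVP, 33.1 kcal/mol at B3LYP/6-31G(d), 32.6 kcal/mol at B3LYP-D3(BJ)/def2-TZVP, 34.4 kcal/mol at ωB97X-D/6-311+G(d,p) and 30.9 kcal/mol at ωB97M-V/def2-TZVP. These values can also be read as shifts. In that comparison, set against B3LYP-D3(BJ)/def2-SVP, B3LYP/6-31G(d)//B3LYP-D3(BJ)/def2-SVP lowers the barrier, counted from the reactant at its lowest located minimum, by 5.4 kcal/mol, both in electronic energy in the gas phase. Likewise, set against B3LYP-D3(BJ)/def2-SVP, B3LYP-D3(BJ)/def2-TZVP//B3LYP-D3(BJ)/def2-SVP lowers the barrier, counted from the reactant at its lowest located minimum, by 5.9 kcal/mol, both in electronic energy in the gas phase, and set against B3LYP-D3(BJ)/def2-SVP, ωB97X-D/6-311+G(d,p)//B3LYP-D3(BJ)/def2-SVP lowers the barrier, counted from the reactant at its lowest located minimum, by 4.1 kcal/mol, both in electronic energy in the gas phase.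

Continuum solvent models come last. For the polar solvent, going from the gas phase to a conductor-like polarizable continuum model of acetonitrile at B3LYP-D3(BJ)/def2-SVP, in electronic energy, lowers the barrier, counted from the reactant at its lowest located minimum, by 1.4 kcal/mol, while going from the gas phase to the SMD (solvation model based on density) continuum model of acetonitrile at B3LYP-D3(BJ)/def2-SVP, in electronic energy, moves the barrier, counted from the reactant at its lowest located minimum, by 0.6 kcal/mol, which counts as about the same. For the other solvent, going from the gas phase to a conductor-like polarizable continuum model of toluene at B3LYP-D3(BJ)/def2-SVP, in electronic energy, moves the barrier, counted from the reactant at its lowest located minimum, by 0.8 kcal/mol, which counts as about the same, and going from the gas phase to the SMD (solvation model based on density) continuum model of toluene at B3LYP-D3(BJ)/def2-SVP, in electronic energy, moves the barrier, counted from the reactant at its lowest located minimum, by 0.1 kcal/mol, which counts as about the same.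

The step ends in `N#N` and `O=C=NC1(c2ccoc2)CC1`. At its close stands a reaction energy in electronic energy between the minima at the two ends of the path at ωB97M-V/def2-TZVP//B3LYP-D3(BJ)/def2-SVP in the gas phase that comes to -52.3 kcal/mol. Beside it stands a reaction energy in electronic energy between the minima at the two ends of the path at B3LYP-D3(BJ)/def2-SVP in the gas phase that comes to -44.1 kcal/mol. The two products can also be taken apart and relaxed. That last comparison yields a reaction energy in electronic energy between the separate, relaxed molecules of the two sides at ωB97M-V/def2-TZVP//B3LYP-D3(BJ)/def2-SVP in the gas phase that comes to -50.2 kcal/mol. On this quantity, the blind forecast of -40.0 kcal/mol for the reaction energy in electronic energy between the separate, relaxed molecules of the two sides at ωB97M-V/def2-TZVP//B3LYP-D3(BJ)/def2-SVP in the gas phase came out 10.2 kcal/mol too high.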